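The hydroxymethyl member: `C/[CH:2]=[CH:8]/[CH2:9][O:3]/[CH:6]=[CH:4]/CO>>C[C@@H:2]([CH:8]=[CH2:9])[C@H:4](CO)[CH:6]=[O:3]`. The cyclopropyl member: `C/[CH:2]=[CH:8]/[CH2:9][O:3]/[CH:6]=[CH:4]/C1CC1>>C[C@H:2]([CH:8]=[CH2:9])[C@@H:4](C1CC1)[CH:6]=[O:3]`.

As drawn, from left to right, either reaction is a Claisen-type [3,3]-sigmatropic rearrangement of an allyl vinyl or allyl aryl ether, sulfide or amine.

One swap separates the two structures: the group on C4 is hydroxymethyl in the hydroxymethyl member and cyclopropyl in the cyclopropyl member, and every other atom is drawn alike. Each reactant is an open-chain ether with O3 as its link. On one side O3 is bonded to C9, the methylene end of an allyl unit of three carbons, C9, C8 and C2, whose double bond is C8-C2 and whose other end, C2, carries a methyl group. On the other side O3 is bonded to C6 of a vinyl unit whose double bond is C4-C6. In both members C4-C2 forms and O3-C9 breaks. C6-O3 rises to a double bond, C9-C8 rises to a double bond, C4-C6 drops to a single bond and C8-C2 drops to a single bond. C4 gains a bond, and the changed group sits directly on it. In the hydroxymethyl member that group carries its own hydroxyl oxygen, separate from O3; in the cyclopropyl member it is a ring of three carbons. Each product is an aldehyde, with C6 as the carbonyl carbon and O3 as its oxygen. Its chain ends in a terminal alkene, C8 and C9; C2 bears the methyl group, and C4 bears the changed group.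

Two barriers that lie 1.0 kcal/mol or less apart count as too close to call; a barrier means, for both members, the height above the reactant at its lowest located minimum; no structure is optimised anew for either level: the geometries are those of B3LYP-D3(BJ)/def2-SVP; electronic energy and the gas phase apply to every barrier here. Each member's transition state is a boat; the chair paths are not compared here.

At B3LYP-D3(BJ)/def2-SVP, the hydroxymethyl member has a barrier of 30.7 kcal/mol and the cyclopropyl member one of 28.6 kcal/mol; the gap is 2.1 kcal/mol, and the lower barrier is the cyclopropyl member's.

The hydroxymethyl member's barrier stands at 38.8 kcal/mol and the cyclopropyl member's at 35.6 kcal/mol at ωB97M-V/def2-TZVP: the two lie 3.2 kcal/mol apart, and the cyclopropyl member has the lower barrier.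

The change from B3LYP-D3(BJ)/def2-SVP to ωB97M-V/def2-TZVP moves the hydroxymethyl member's barrier by +8.1 kcal/mol and the cyclopropyl member's by +7.0 kcal/mol; the gap between the two, counted as the cyclopropyl member's barrier less the hydroxymethyl member's, changes from -2.1 kcal/mol to -3.2 kcal/mol, by 1.1 kcal/mol.

Over 1,459 counted pairs, made of 1,490 reactions of this class, a barrier's move has a median size of 6.2 kcal/mol, a gap's move one of 0.5 kcal/mol, and eight of ten gaps move by no more than 1.1 kcal/mol; among the 841 pairs with a called gap at B3LYP-D3(BJ)/def2-SVP the order is the same at ωB97M-V/def2-TZVP for 701, the other way round for 2 and too close to call for 138; the count takes in this pair too.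

Should a further pair of this class come up, carry the gap over from B3LYP-D3(BJ)/def2-SVP to ωB97M-V/def2-TZVP unchanged and allow 1.1 kcal/mol, which covers eight cases of ten; against a gap's 0.5 kcal/mol, a barrier's own median move is 6.2 kcal/mol: twice as much or more; what is counted is what the change of level does to a pair's gap, not the error of either level.

Here the gap moves by 1.1 kcal/mol, which is within the allowance of 1.1 kcal/mol; and the order stands: the lower barrier is the cyclopropyl member's at B3LYP-D3(BJ)/def2-SVP and at ωB97M-V/def2-TZVP.

How often such an estimate holds was counted on some computed cases of the class; for further cases it may hold less often.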